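The bonds to be made and broken stand in the labelled reaction `COc1ccccc1[C@:5]1(C(F)(F)F)[CH2:2][C:4](=O)[O:6]1>>COc1ccccc1[C:5](C(F)(F)F)=[CH2:2].O=[C:4]=[O:6]`. The reactant is a four-membered lactone, and its ring holds three carbons and one oxygen. Round that ring, C5 is bonded to C2, C2 to C4, C4 to O6 and O6 back to C5. C2 is a methylene carbon with two hydrogens. C4 is the carbonyl carbon, and its exocyclic oxygen is double-bonded to it. C5 is a quaternary carbon: besides its two ring bonds it carries the trifluoromethyl group and an aryl ring with a methoxy group ortho to the point of attachment. It is the one stereocentre of the reactant.

Two ring bonds have to go: C2-C4 breaks and C5-O6 breaks. The other two ring bonds stay and change in order: C2-C5 rises to a double bond and O6-C4 rises to a double bond. All four bonds of the ring thus change in the same step, and the ring comes apart into two fragments of two ring atoms each. The fragment with C2 and C5 is the alkene `[CH2:2]=[C:5](c1ccccc1OC)C(F)(F)F`, whose double bond joins the methylene end to the carbon bearing the aryl and trifluoromethyl groups. The fragment with C4 and O6 is carbon dioxide `O=[C:4]=[O:6]`, in which C4 holds two oxygens by two double bonds. C5 goes from four neighbours to three and is no longer a stereocentre. C2 keeps its two hydrogens, and C4 keeps both oxygens. No atom takes on a new neighbour, no hydrogen moves, and no formal charge stands on any atom on either side. One molecule goes to two, with nothing needed from outside.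

How high is the barrier on the way from the one molecule to the two?

No structure was relaxed in a solvent: each number there rests on single points at the gas-phase geometries and is set against the gas phase; energies are electronic, at B3LYP-D3(BJ)/def2-SVP, the barrier counted from the minimum at the reactant end of the path; 0.5 kcal/mol or less counts as about the same. For this step the calculation finds a barrier of 32.5 kcal/mol in the gas phase. In the conductor-like model acetonitrile lowers the barrier by 5.2 kcal/mol and toluene lowers it by 2.6 kcal/mol. In SMD acetonitrile lowers the barrier by 4.2 kcal/mol and toluene lowers it by 1.8 kcal/mol. Between the conductor-like model and SMD the barrier differs most for acetonitrile: by 1.0 kcal/mol, SMD's being the higher. Charges are IAO charges. The labelled atoms are C2, the methylene carbon, C4, the carbonyl carbon, C5, the carbon bearing the trifluoromethyl and aryl groups, and O6, the ring oxygen; at them C2-C4 and C5-O6 break, and C2-C5 and O6-C4 rise to double bonds. Signs aside, the labelled atoms bear 0.20 e more charge at the transition state than at the reactant end of the path. Of every 100 steps computed alike whose labelled atoms bear over 0.10 e more charge, signs aside, at the transition state, acetonitrile in the conductor-like model lowers the barrier in 62, leaves it about the same in 21 and raises it in 17: this step is one of the 62 with the lower barrier; in SMD acetonitrile lowers this step's barrier. On the same geometries the more reliable ωB97M-V/def2-TZVP gives this step a gas-phase barrier of 41.7 kcal/mol.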